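Student: How do I work out what this fragmentation costs and what its saddle point looks like?

Here is the problem in full. Consider the reaction `O=[CH:1][CH2:2][C@H:9]1CO1>>C1O[C:9]1=[CH2:2].O=[CH2:1]`. On the convention: energies are given in enthalpy at ωB97X-D3/def2-TZVP in the gas phase, unless something else is named, and a barrier is counted from the reactant as the data set optimised it. The energies at ωB97X-D3/def2-TZVP are those of the data set of Grambow, Pattanaik and Green; the set checked that the motion of the imaginary mode fits the bonds that change and reports no path followed down from the saddle point; bond orders, charges and any energy named at B3LYP-D3(BJ)/def2-SVP are ours, on the data set's geometries. How high is the barrier, and where does the transition state lie between the two sides?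

Begin with the drawn structures. The reactant `O=[CH:1][CH2:2][C@H:9]1CO1` carries an aldehyde carbon, C1, bonded to a methylene carbon, C2, which is bonded to the epoxide carbon C9. C9 bears the hydrogen H9. In the products, `[CH2:2]=[C:9]1CO1` keeps the three-membered ring with an exocyclic double bond, and `[CH2:1]=O` holds C1 with the former H9 on it. So C1-C2 breaks, C9-H9 breaks, C1-H9 forms, and C2-C9 rises to a double bond. The four atoms C1, C2, C9 and H9 make up a ring of four atoms at the saddle point.

What do the distances in that ring look like? The calculation gives 1.22 Å for C1-H9 and 1.68 Å for C9-H9 and 1.71 Å for C1-C2 at the transition state. For reference, the reactant has a C9-H9 distance of 1.09 Å in the reactant as the data set optimised it and a C1-C2 distance of 1.50 Å.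

How far has each bond changed? A word on terms: by bond order is meant the Wiberg bond order in the IAO basis, by charge the IAO charge, at B3LYP-D3(BJ)/def2-SVP on the data set's geometries. For the two bonds to hydrogen, the calculation finds that C9-H9 stands at 81% of its change in bond order at the transition state, and C1-H9 stands at 72% of its change in bond order. For the carbon-carbon bond, C1-C2 stands at 33% of its change in bond order. Setting this bond beside each bond to hydrogen: at the transition state, C9-H9 is further along than C1-C2, and at the transition state, C1-C2 is less advanced than C1-H9. The bond that becomes the alkene shows a bond order of 1.17 for C2-C9 at the transition state.

Where does the charge sit while H9 is held between two carbons? On C9 the calculation gives a charge of 0.08 e on C9 in the reactant as the data set optimised it and then a charge of 0.31 e on C9 at the transition state.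

Where does the saddle point stand overall? The calculation finds that on average the three forming and breaking bonds stand at 62% of their change in bond order, and this is a late transition state.

Now the energies. How high is the climb? The calculation gives a 79.8 kcal/mol barrier in enthalpy at ωB97X-D3/def2-TZVP in the gas phase (above the reactant as the data set optimised it). How do the two sides compare? It gives a reaction energy of 32.9 kcal/mol in enthalpy at ωB97X-D3/def2-TZVP in the gas phase (between the two sides as the data set optimised them). What does the way back cost? It gives a reverse barrier of 46.9 kcal/mol in enthalpy at ωB97X-D3/def2-TZVP in the gas phase (above the products as the data set optimised them together, as one complex).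

In short: a barrier of 79.8 kcal/mol in enthalpy at ωB97X-D3/def2-TZVP in the gas phase (above the reactant as the data set optimised it); a late transition state.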